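The forecaster had the drawn structures, the bonds that change, the level, the medium and the question in front of it, and no number from any calculation. It had no energy, no length and no orbital to go on. The reaction, with its reacting atoms labelled, is `C=C[N:5]=[N+:6]=[N-:4].FC(F)(F)OC[C:2]#[CH:3]>>C=C[n:5]1[n:6][n:4][c:2](COC(F)(F)F)[cH:3]1`. The step drawn here, read from left to right, is a 1,3-dipolar cycloaddition of an azide to an alkyne. Partner A is `C=C[N:5]=[N+:6]=[N-:4]`, which bears N4, N5 and N6, and partner B is `[CH:3]#[C:2]COC(F)(F)F`, which bears C2 and C3.

Reading the drawing, N5 carries the vinyl group, N6 stands in the middle of the three nitrogens and N4 is the terminal one. On the alkyne, C3 is the terminal carbon with its hydrogen, and C2 bears the methylene group that leads through oxygen to the trifluoromethyl group. Two bonds form, N5-C3 and N4-C2, and a five-membered ring closes that holds N4, N5, N6, C2 and C3. The vinyl group stays on N5 and the side chain stays on C2.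

The forecaster judged that these two substituents would change the picture only slightly. It thought the vinyl group on N5 would spread the dipole a little and neither help nor hinder it. It expected the trifluoromethoxymethyl group on C2 to pull on the alkyne through one saturated carbon, and it reasoned that this pull should take a little off the barrier. The forecaster reasoned that both linear fragments would have to bend on the way up, and that this bending would cost energy. The forecaster concluded with one figure for the barrier. For the new bonds, the forecaster expected N5-C3 to be the shorter of the two at the transition state, because C3 should have the larger frontier orbital coefficient and should be free of any encumbrance. It expected N4-C2 to stay longer, and it guessed a length for each. The forecaster argued that forming a ring from two unsaturated fragments should release a great deal of energy, and it concluded that the transition state should come early, with both new bonds still stretched beyond their final lengths.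

Now the energies enter, and unless something else is named, an energy here is an electronic energy at B3LYP-D3(BJ)/def2-TZVP on geometries from B3LYP-D3(BJ)/def2-SVP in the gas phase and a barrier is counted from the separated molecules. From one side of the arrow to the other, the calculation has a -67.1 kcal/mol reaction energy between the separate, relaxed molecules of the two sides, in electronic energy at B3LYP-D3(BJ)/def2-TZVP//B3LYP-D3(BJ)/def2-SVP in the gas phase.

The frontier orbitals of the two separate molecules come next. The gap from the HOMO of partner A to the LUMO of partner B at B3LYP-D3(BJ)/def2-SVP, 6.7 eV, and the gap from the HOMO of partner B to the LUMO of partner A at B3LYP-D3(BJ)/def2-SVP, 6.9 eV, are about the same.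

Reaching the saddle point has three entries on the bill: the distortion of each partner and the interaction between them. The 17.6 kcal/mol of electronic energy to distort partner A, the 6.8 kcal/mol of electronic energy to distort partner B and the electronic interaction energy of -12.2 kcal/mol between them add up to the barrier of 12.2 kcal/mol in electronic energy above the separated molecules at B3LYP-D3(BJ)/def2-SVP in the gas phase. The electronic distortion energy of partner A at B3LYP-D3(BJ)/def2-SVP in the gas phase, 17.6 kcal/mol, is larger than that of partner B, 6.8 kcal/mol.

How high is the climb? Level after level on the same structures (the saddle point and the minima on both sides, from B3LYP-D3(BJ)/def2-SVP), the barrier in electronic energy above the separated molecules in the gas phase reads 12.2 kcal/mol at B3LYP-D3(BJ)/def2-SVP, 15.1 kcal/mol at PBE0-D3(BJ)/def2-TZVP, 18.1 kcal/mol at ωB97X-D/6-311+G(d,p), 16.4 kcal/mol at ωB97X-D/def2-SVP and 15.8 kcal/mol at B3LYP-D3(BJ)/def2-TZVP. The blind forecast of 18.5 kcal/mol for the barrier in electronic energy above the separated molecules at B3LYP-D3(BJ)/def2-TZVP//B3LYP-D3(BJ)/def2-SVP in the gas phase turned out 2.7 kcal/mol too high.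

Now the shape of the saddle point, starting with the bond from the vinyl-bearing nitrogen to the terminal carbon. The optimised structure has N5-C3 at 2.18 Å at the transition state. The forecast of 2.18 Å for N5-C3 turned out exactly right, which counts as a hit. At the substituted end of the alkyne, the same structure has N4-C2 at 2.20 Å. The forecast of 2.28 Å for N4-C2 turned out 0.08 Å too long, which counts as a hit. For scale, the finished ring has N5-C3 at 1.36 Å at the product end of the path and N4-C2 at 1.36 Å.

How much bonding is there at the saddle point? The bond orders are of Wiberg's kind, in the IAO basis and the charges are IAO charges, at B3LYP-D3(BJ)/def2-SVP. The bond order of N5-C3 at the transition state, 0.28, and that of N4-C2, 0.28, are about the same. Among the bonds already present in the partners, the saddle point shows N6-N4 with a bond order of 2.13 at the transition state and C3-C2 with a bond order of 2.54. The calculation also gives a synchronicity of 0.97 at the transition state.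

How far along the road to the product does that put the step? N5-C3 has covered 22% of the way to its product bond order at the transition state, and N4-C2 has covered 21% of the way to its product bond order. The two forming bonds have made 22% of their change in bond order on average. The blind forecast that the transition state would be early holds: this is an early transition state.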